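How high is the barrier of this step, if one saddle point can carry several numbers?

Let us begin with the groups on the drawing: `C/[N:3]=[C:5](C)/[CH:7]=[C:4](/c1ncco1)[CH3:2]>>C[NH:3]/[C:5](C)=[CH:7]\[C:4](c1ncco1)=[CH2:2]`. C2 is a methyl carbon on C4, and C4 also bears an oxazole ring. C4 is doubly bonded to C7, which bears one hydrogen and links C4 to C5. C5 carries a methyl group and is doubly bonded to N3, and N3 carries a further methyl group. Now compare the two sides. The H2-N3 bond forms and the H2-C2 bond breaks. C2-C4 and C7-C5 each rise to a double bond, while C4-C7 and C5-N3 each drop to a single bond.

The step drawn here, read from left to right, is a [1,5] sigmatropic shift of hydrogen from a methyl group, cis to the imine carbon and facing the lone pair of nitrogen, to the nitrogen of a 1-azadiene, giving a dienamine.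

What would one expect from these structures alone? The forecaster reasoned that the chain would have to fold into a near-planar ring. It reasoned that the carbon-hydrogen bond would stretch strongly before the nitrogen-hydrogen bond was well formed. The forecaster argued that nitrogen at the end of the chain would lower the barrier only modestly. It expected the oxazole ring to stabilise the transition state slightly. It also expected the turn from the extended reactant into the folded arrangement to add a little to the barrier. For the two ends of the step, the forecaster reasoned that exchanging the imine double bond for a carbon-carbon double bond and a nitrogen-hydrogen bond would cost energy. It expected the conjugated dienamine to repay only part of that cost, so the product should lie slightly uphill.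

Now for the numbers, and first the convention: unless something else is named, an energy here is an electronic energy at ωB97M-V/def2-TZVP on geometries from B3LYP-D3(BJ)/def2-SVP in the gas phase and a barrier is counted from the reactant at its lowest located minimum. The saddle point stands at a 27.9 kcal/mol barrier above the reactant at its lowest located minimum, in electronic energy at ωB97M-V/def2-TZVP//B3LYP-D3(BJ)/def2-SVP in the gas phase. The blind forecast of 34.0 kcal/mol for the barrier in electronic energy above the reactant at its lowest located minimum at ωB97M-V/def2-TZVP//B3LYP-D3(BJ)/def2-SVP in the gas phase proved 6.1 kcal/mol too high.

That is the bare electronic energy, our starting kind. With vibrations at their zero point in the count, the calculation has a 25.3 kcal/mol barrier above the reactant at its lowest located minimum, in electronic energy with zero-point energy at ωB97M-V/def2-TZVP//B3LYP-D3(BJ)/def2-SVP in the gas phase. Enthalpy comes next, at a 24.6 kcal/mol barrier above the reactant at its lowest located minimum, in enthalpy at ωB97M-V/def2-TZVP//B3LYP-D3(BJ)/def2-SVP in the gas phase.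

The next quantity is the difference between the saddle point and the reactant at a given temperature that enters a rate expression.

The harmonic treatment yields a 26.6 kcal/mol barrier above the reactant at its lowest located minimum, in free energy (harmonic, 1 atm) at ωB97M-V/def2-TZVP//B3LYP-D3(BJ)/def2-SVP in the gas phase. Handling the low modes after Grimme gives a 26.2 kcal/mol barrier above the reactant at its lowest located minimum, in free energy (low modes after Grimme, 1 atm) at ωB97M-V/def2-TZVP//B3LYP-D3(BJ)/def2-SVP in the gas phase. The molar standard state comes last, and the harmonic treatment there has a 26.6 kcal/mol barrier above the reactant at its lowest located minimum, in free energy (harmonic, 1 M) at ωB97M-V/def2-TZVP//B3LYP-D3(BJ)/def2-SVP in the gas phase. Its Grimme counterpart stands at a 26.2 kcal/mol barrier above the reactant at its lowest located minimum, in free energy (low modes after Grimme, 1 M) at ωB97M-V/def2-TZVP//B3LYP-D3(BJ)/def2-SVP in the gas phase.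

Where does the step lead? The path ends at a reaction energy of 2.0 kcal/mol between the minima at the two ends of the path, in electronic energy at ωB97M-V/def2-TZVP//B3LYP-D3(BJ)/def2-SVP in the gas phase. The geometry method has a reaction energy of 1.7 kcal/mol between the minima at the two ends of the path, in electronic energy at B3LYP-D3(BJ)/def2-SVP in the gas phase. The calculation also has a reaction energy of 3.8 kcal/mol between the reactant and the product, each at its lowest located minimum, in electronic energy at ωB97M-V/def2-TZVP//B3LYP-D3(BJ)/def2-SVP in the gas phase. As to the two ends of the step, the blind forecast of 3.0 kcal/mol for the reaction energy in electronic energy between the reactant and the product, each at its lowest located minimum at ωB97M-V/def2-TZVP//B3LYP-D3(BJ)/def2-SVP in the gas phase proved 0.8 kcal/mol too low, which counts as a hit.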